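`C[C:6](C)=[N+:2]=[N-:9].C/[CH:4]=[CH:1]/[N+](=O)[O-]>>C[C:6]1(C)[N:2]=[N:9][C@@H:1]([N+](=O)[O-])[C@@H:4]1C`

`C[C:6](C)=[N+:2]=[N-:9].C/[CH:4]=[CH:1]/C>>C[C:6]1(C)[N:2]=[N:9][C@H:1](C)[C@H:4]1C`

Read from left to right, both reactions drawn here are of one class: each is a 1,3-dipolar cycloaddition of a diazo compound to an alkene.

One group differs between the two, and it sits on C1: a nitro group in the nitro member, a methyl group in the methyl member. Everything else is identical. C1 is one of the two alkene carbons, which puts the changed group directly on a reacting atom, one that takes on a new bond. The other alkene carbon, C4, carries a methyl group in both members, and the alkene is drawn trans in both. The diazo partner is the same molecule each time: C6 holds two methyl groups and is double-bonded to N2, which is double-bonded to the end nitrogen N9, with a formal plus charge on N2 and a formal minus charge on N9. In both members two bonds form, C6-C4 and N9-C1. No bond is drawn as breaking outright; C6-N2 drops to a single bond, and so does C4-C1. Each product is a five-membered ring of C6, N2, N9, C1 and C4, with N2 and N9 doubly bonded. C6 keeps its two methyl groups, C4 its methyl group, and C1 its nitro group in the nitro member's product, its methyl group in the methyl member's.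

The zero of both barriers is the separated molecules; which barrier is the lower is said only for gaps over 1.0 kcal/mol; each structure is optimised at B3LYP-D3(BJ)/def2-SVP, and the harmonic frequencies are computed on it at the same level; the level and the medium stay the same throughout: B3LYP-D3(BJ)/def2-SVP, in the gas phase; to get the zero-point-corrected energy, the harmonic vibrations' zero-point energy is added to the electronic energy.

The nitro member's barrier stands at 2.6 kcal/mol and the methyl member's at 12.2 kcal/mol in electronic energy, a gap of 9.6 kcal/mol with the nitro member as the lower.

The nitro member comes to a barrier of 4.5 kcal/mol in the zero-point-corrected energy, the methyl member to one of 13.8 kcal/mol; between the two lies a gap of 9.3 kcal/mol, the nitro member being the lower.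

The nitro member's barrier moves by +1.9 kcal/mol from electronic energy to the zero-point-corrected energy, the methyl member's by +1.6 kcal/mol: the gap (the methyl member's barrier less the nitro member's) goes from +9.6 kcal/mol to +9.3 kcal/mol and so moves by 0.3 kcal/mol.

Across 122 counted pairs of 139 reactions in this class, 1.9 kcal/mol is the median size of a barrier's move and 0.2 kcal/mol that of a gap's; eight of ten gaps move by 0.3 kcal/mol or less; 102 of the pairs have a gap that is called in electronic energy: in the zero-point-corrected energy the order is kept in 102 of these, turned round in none and too close to call in none; this pair is one of those counted.

With a further pair of the class in view, carry the gap over from electronic energy to the zero-point-corrected energy unchanged and allow 0.3 kcal/mol, which covers eight cases of ten; a single barrier is another matter: its median move, 1.9 kcal/mol, is at least twice the gap's, 0.2 kcal/mol; how true the harmonic treatment is lies outside these numbers.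

The gap of this pair moves by 0.3 kcal/mol, which lies within the 0.3 kcal/mol of eight in ten; the nitro member has the lower barrier in electronic energy and in the zero-point-corrected energy alike: the order holds.

How often such an estimate holds was counted on some computed cases of the class; for further cases it may hold less often.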